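Start with the groups you can read off the drawing, at the reacting atoms and next to them: `CC(C)(C)[C-:5]([CH:9]=[CH2:1])[N+:7]#[C:2]C>>CC(C)(C)[C:5]1=[CH:9][CH2:1][C:2](C)=[N:7]1`. As drawn, from left to right, this step is a 1,5-electrocyclisation of a C-vinyl nitrile ylide.

What does C5 carry? It holds a tert-butyl group and the formal negative charge, and it is bonded to N7 and to C9. C9 bears one hydrogen and is doubly bonded to C1, the methylene end of the vinyl group, with two hydrogens on it. N7 carries the formal positive charge and is triply bonded to C2, and C2 bears a methyl group. You can therefore read the reactant as an open chain of five atoms, running C1, C9, C5, N7, C2, with the tert-butyl group on its middle atom and the methyl group on C2.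

Which atoms are the ends of that chain? They are C1 and C2, and in the reactant they share no bond. Which bond has to form? C2-C1 forms, and it is the one new sigma bond of the step; nothing breaks as drawn. Now look at what is new in the product. It has a five-membered ring with one nitrogen in it. C9-C1 drops to a single bond, which leaves C1 as a methylene group in the ring, bonded to C2. C5-C9 rises to a double bond, and C5 still bears the tert-butyl group. The triple bond at nitrogen appears as a double bond, and C2 bears the methyl group on that double bond. Both formal charges are gone.

Both barriers are electronic energies in the gas phase, counted from the reactant at its lowest located minimum, on geometries from B3LYP-D3(BJ)/def2-SVP. At B3LYP/def2-SVP this step's barrier is 12.7 kcal/mol, at B3LYP-D3(BJ)/def2-SVP 12.1 kcal/mol: a move by -0.6 kcal/mol. Among the 66 steps of its class computed alike the median move is -0.8 kcal/mol; between -1.5 kcal/mol and -0.2 kcal/mol lie eight of ten: this step lies inside that span. Add the class's median to a barrier at B3LYP/def2-SVP: in eight of ten or more of these steps the sum lay within 0.7 kcal/mol of the barrier at B3LYP-D3(BJ)/def2-SVP; on a next step of the class allow for as much. On this step itself 12.7 kcal/mol with the median added gives 11.9 kcal/mol, 0.2 kcal/mol from the 12.1 kcal/mol at B3LYP-D3(BJ)/def2-SVP: within that allowance; without the median added the miss is 0.6 kcal/mol; this step is itself among the 66 steps counted.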